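Student: Which number do I quote as the barrier of this step?

Tutor: Begin with the bonds in `CCC(=O)C(C)(C)[C:5]#[CH:9].C[S:6][OH:7]>>CCC(=O)C(C)(C)/[CH:5]=[CH:9]/[S@:6](C)=[O:7]`: C5-H7 and C9-S6 form, and O7-H7 breaks. H7 moves from O7 over to C5, and S6 attaches to C9. The triple bond between C5 and C9 is drawn as a double bond on the right of the arrow, and the S6-O7 bond goes from single to double. The sulfur ends up bonded to its methyl group, to C9 and to O7. The carbonyl group and the two methyl groups beside C5 stand unchanged on both sides. The step drawn here, read from left to right, is a syn addition of a sulfenic acid to an alkyne over five centres, giving the vinyl sulfoxide.

This path has one saddle point, and that point can carry several numbers, all of them correct. Which kind of energy do we read it in? From which zero do we count? What happens to the number when either choice changes?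

Fix a convention to begin with: read every energy as electronic energy at ωB97M-V/def2-TZVP on geometries from B3LYP-D3(BJ)/def2-SVP in the gas phase unless the sentence names something else, and every barrier as measured from the separated molecules. Our starting value is a barrier above the separated molecules, in electronic energy at ωB97M-V/def2-TZVP//B3LYP-D3(BJ)/def2-SVP in the gas phase that comes to 15.4 kcal/mol.

Now take the kinds of energy one at a time. Zero-point energy is the vibrational energy that a molecule keeps even at absolute zero. With that term included, the saddle point shows a barrier above the separated molecules, in electronic energy with zero-point energy at ωB97M-V/def2-TZVP//B3LYP-D3(BJ)/def2-SVP in the gas phase that comes to 14.2 kcal/mol. Next in line stands a barrier above the separated molecules, in enthalpy at ωB97M-V/def2-TZVP//B3LYP-D3(BJ)/def2-SVP in the gas phase that comes to 13.6 kcal/mol. Free energy is the next kind to ask about, and the harmonic treatment brings a barrier above the separated molecules, in free energy (harmonic, 1 atm) at ωB97M-V/def2-TZVP//B3LYP-D3(BJ)/def2-SVP in the gas phase that comes to 26.5 kcal/mol. What about the treatment of low modes? Here the calculation arrives at a barrier above the separated molecules, in free energy (low modes after Grimme, 1 atm) at ωB97M-V/def2-TZVP//B3LYP-D3(BJ)/def2-SVP in the gas phase that comes to 27.3 kcal/mol. And the standard state? Change it, and the harmonic treatment shows a barrier above the separated molecules, in free energy (harmonic, 1 M) at ωB97M-V/def2-TZVP//B3LYP-D3(BJ)/def2-SVP in the gas phase that comes to 24.6 kcal/mol. The low-mode treatment at that same standard state shows a barrier above the separated molecules, in free energy (low modes after Grimme, 1 M) at ωB97M-V/def2-TZVP//B3LYP-D3(BJ)/def2-SVP in the gas phase that comes to 25.4 kcal/mol.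

Each of these counts starts from the separated molecules. From where else can a count start? The two molecules can meet before they react. Counting from that encounter, we reach a barrier above the complex of the two partners, in electronic energy at ωB97M-V/def2-TZVP//B3LYP-D3(BJ)/def2-SVP in the gas phase that comes to 21.9 kcal/mol. Its free-energy partner is a barrier above the complex of the two partners, in free energy (harmonic, 1 M) at ωB97M-V/def2-TZVP//B3LYP-D3(BJ)/def2-SVP in the gas phase that comes to 20.7 kcal/mol.

How far apart do the two zeros lie? Counted from the complex of the two partners the barrier in electronic energy at B3LYP-D3(BJ)/def2-SVP in the gas phase is 10.4 kcal/mol higher than counted from the separated molecules. One caution: in a basis of this size each partner borrows the other's basis functions once the two are close, which lowers the complex and the transition state by a few kcal/mol against the separated molecules (basis-set superposition).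

That leaves the far end of the path, the vinyl sulfoxide. The path has a reaction energy between the minima at the two ends of the path, in electronic energy at B3LYP-D3(BJ)/def2-SVP in the gas phase that comes to -15.2 kcal/mol. The step shows a reaction energy between the minima at the two ends of the path, in electronic energy at ωB97M-V/def2-TZVP//B3LYP-D3(BJ)/def2-SVP in the gas phase that comes to -23.9 kcal/mol.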